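`CS[C:5]([O:8][C:4](C)(C)[CH:3]=[CH2:9])=[S:2]`

Two methyl groups and a vinyl group sit on C4 of `CS[C:5]([O:8][C:4](C)(C)[CH:3]=[CH2:9])=[S:2]`, and the oxygen O8 links C4 to C5; C5 bears a methylthio group and is double-bonded to the sulfur S2, while the vinyl group consists of C3 double-bonded to its methylene end C9. Across the arrow stands `CS[C:5](=[O:8])[S:2][CH2:9][CH:3]=[C:4](C)C`, a carbonyl compound in which O8 is the carbonyl oxygen on C5 and two sulfur atoms, one of them S2, are attached to that same carbon.

The step drawn here, read from left to right, is a [3,3] rearrangement of an O-allylic thiono compound to the S-allylic thiolo compound, drawn as one step.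

The new bond is S2-C9, which joins the thiocarbonyl sulfur of the left side to the methylene end of the vinyl group. The bond that is gone is O8-C4, which on the left side ties the oxygen to the carbon bearing the two methyl groups. At C5, the bond C5-O8 rises to a double bond and S2-C5 drops to a single bond. Along the carbon chain, C4-C3 rises to a double bond and C3-C9 drops to a single bond. On the right side, C9 is a methylene group between S2 and C3, C3 carries one hydrogen, and C4 is the alkene carbon at the end of the chain.

The energies are electronic, in the gas phase; both levels are run on one set of geometries, from B3LYP-D3(BJ)/def2-SVP; reaction energies are differences between the reactant and the product, each at its lowest located minimum. For this step the calculation gives a reaction energy of -15.5 kcal/mol at M06-2X/def2-TZVP and of -16.4 kcal/mol at ωB97M-V/def2-TZVP; the shift is -0.9 kcal/mol. Over 344 counted steps of this class, the same change of level shifts the reaction energy by -1.4 kcal/mol in the median, by -1.8 kcal/mol to -1.1 kcal/mol in eight of ten; among those counted, this step lies over that span. Given a further step of the class, take 1.4 kcal/mol off the value at M06-2X/def2-TZVP, and the result estimates that step's reaction energy at ωB97M-V/def2-TZVP, allowing 0.4 kcal/mol, as far as that span reaches from the median; the margin tells how well the one level can stand in for the other in this class, not how accurate either is. Worked on this step, -15.5 kcal/mol less 1.4 kcal/mol makes -16.9 kcal/mol, where ωB97M-V/def2-TZVP gives -16.4 kcal/mol, a gap of 0.5 kcal/mol, outside the margin.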